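I start with what is drawn. The reactant is `CO[C:2]([O:7][C@H:8](OC(F)(F)F)[CH:1]=[CH2:3])=[CH2:9]`. C2 carries a methoxy group, the ether oxygen O7 and the terminal methylene C9. O7 is tied to C8. C8 carries a trifluoromethoxy group and the vinyl unit made of C1 and C3. Six atoms lie in a row that can close on itself. C9-C3 forms. O7-C8 breaks. C2-O7 rises to a double bond, and C8-C1 rises to a double bond. C9-C2 drops to a single bond, and C1-C3 drops to a single bond. The product is `CO[C:2](=[O:7])[CH2:9][CH2:3]/[CH:1]=[CH:8]/OC(F)(F)F`, a methyl ester. At the saddle point the reacting atoms form a ring of six atoms, in a boat shape.

How high, seen from the structures alone? The forecaster reasoned that the methoxy group on C2 would push electrons toward C9 and ease the climb. It thought the trifluoromethoxy group on C8 should weaken the breaking bond and also help. It expected the boat shape to cost extra energy against a chair. For the reaction energy, the forecaster argued that gaining an ester carbonyl should place the product below the reactant.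

Now I need a convention: what follows is electronic energy at ωB97M-V/def2-TZVP on geometries from B3LYP-D3(BJ)/def2-SVP in the gas phase wherever nothing else is named, with each barrier counted from the reactant at its lowest located minimum. For this saddle point I get a barrier in electronic energy above the reactant at its lowest located minimum at ωB97M-V/def2-TZVP//B3LYP-D3(BJ)/def2-SVP in the gas phase that comes to 28.3 kcal/mol. On the height: the blind forecast of 29.0 kcal/mol for the barrier in electronic energy above the reactant at its lowest located minimum at ωB97M-V/def2-TZVP//B3LYP-D3(BJ)/def2-SVP in the gas phase came out 0.7 kcal/mol too high, which counts as a hit. Across the step I find a reaction energy of -33.0 kcal/mol in electronic energy between the separate, relaxed molecules of the two sides at ωB97M-V/def2-TZVP//B3LYP-D3(BJ)/def2-SVP in the gas phase. The blind forecast of -27.0 kcal/mol for the reaction energy in electronic energy between the separate, relaxed molecules of the two sides at ωB97M-V/def2-TZVP//B3LYP-D3(BJ)/def2-SVP in the gas phase came out 6.0 kcal/mol too high.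

Next I change the kind of energy, one rung at a time. With zero-point energy, going from electronic energy to electronic energy with zero-point energy at B3LYP-D3(BJ)/def2-SVP in the gas phase lowers the barrier, counted from the reactant at its lowest located minimum, by 1.2 kcal/mol. For enthalpy, going from electronic energy to enthalpy at B3LYP-D3(BJ)/def2-SVP in the gas phase lowers the barrier, counted from the reactant at its lowest located minimum, by 1.5 kcal/mol. The harmonic free energy is a barrier in free energy (harmonic, 1 atm) above the reactant at its lowest located minimum at ωB97M-V/def2-TZVP//B3LYP-D3(BJ)/def2-SVP in the gas phase that comes to 28.4 kcal/mol. Treating the low modes after Grimme leaves me with a barrier in free energy (low modes after Grimme, 1 atm) above the reactant at its lowest located minimum at ωB97M-V/def2-TZVP//B3LYP-D3(BJ)/def2-SVP in the gas phase that comes to 27.7 kcal/mol. The standard state of a free energy for dissolved species is a fixed concentration of one mole per litre in place of a fixed gas pressure. With that state I read a barrier in free energy (low modes after Grimme, 1 M) above the reactant at its lowest located minimum at ωB97M-V/def2-TZVP//B3LYP-D3(BJ)/def2-SVP in the gas phase that comes to 27.7 kcal/mol.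

Then the level, on the same geometries: on the geometries optimised at B3LYP-D3(BJ)/def2-SVP, the saddle point's and those of the minima on both sides, the barrier in electronic energy above the reactant at its lowest located minimum in the gas phase comes to 22.1 kcal/mol at B3LYP-D3(BJ)/def2-SVP, 28.8 kcal/mol at M06-2X/def2-TZVP, 23.8 kcal/mol at PBE0-D3(BJ)/def2-TZVP, 27.6 kcal/mol at ωB97X-D/def2-TZVP and 28.3 kcal/mol at ωB97M-V/def2-TZVP. I take two shifts singly. Set against B3LYP-D3(BJ)/def2-SVP, M06-2X/def2-TZVP//B3LYP-D3(BJ)/def2-SVP raises the barrier, counted from the reactant at its lowest located minimum, by 6.7 kcal/mol, both in electronic energy in the gas phase. Set against B3LYP-D3(BJ)/def2-SVP, PBE0-D3(BJ)/def2-TZVP//B3LYP-D3(BJ)/def2-SVP raises the barrier, counted from the reactant at its lowest located minimum, by 1.7 kcal/mol, both in electronic energy in the gas phase.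

The medium comes at the end. For acetonitrile, going from the gas phase to the SMD (solvation model based on density) continuum model of acetonitrile at B3LYP-D3(BJ)/def2-SVP, in electronic energy, moves the barrier, counted from the reactant at its lowest located minimum, by 0.1 kcal/mol, which counts as about the same. For toluene, going from the gas phase to the SMD (solvation model based on density) continuum model of toluene at B3LYP-D3(BJ)/def2-SVP, in electronic energy, moves the barrier, counted from the reactant at its lowest located minimum, by 0.0 kcal/mol, which counts as about the same.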